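`CO[C@@H:3]1[CH:2]=[C:8](c2ccoc2)[C:4]1=O`

Notes to self. C4-C3 has to break, and nothing new forms between atoms that start out unbonded: the other three changes are changes of order on bonds already in place. C4-C8 rises to a double bond, C2-C3 rises to a double bond, and C8-C2 drops to a single bond. The whole reaction, labelled: `CO[C@@H:3]1[CH:2]=[C:8](c2ccoc2)[C:4]1=O>>CO/[CH:3]=[CH:2]\[C:8](c1ccoc1)=[C:4]=O`.

The reactant, `CO[C@@H:3]1[CH:2]=[C:8](c2ccoc2)[C:4]1=O`, is a four-membered all-carbon ring holding one ketone and one ring double bond. Going round it by label: C4 is the carbonyl carbon. On one side of it sits C3, a saturated carbon with one hydrogen and a methoxy group, drawn as a stereocentre. On the other side sits C8, which bears the furan ring. C2, with one hydrogen, lies between C8 and C3.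

The furan is a five-membered ring with one oxygen, joined through a ring carbon that is not next to that oxygen. Its ring is drawn the same on both sides of the arrow.

The product, `CO/[CH:3]=[CH:2]\[C:8](=[C:4]=O)c1ccoc1`, is an open chain, and the four-membered ring is gone. Reading along it from the methoxy oxygen: C3 with its hydrogen, then C2 with its hydrogen, then C8 with the furan ring, then C4 with the carbonyl oxygen at the end of the chain. So each group stays on its carbon: the methoxy group ends up on the terminal alkene carbon, and the furan ring on the carbon bound to C4. C4 now has just two neighbours, C8 and its oxygen, and carries no hydrogen. The methoxy group and C8 are drawn cis on the alkene, and C3 is no longer a stereocentre.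

A card of this reaction's class is counted over 45 reactions that we have computed ourselves, each with a path that joins its two ends; each is, as drawn, an electrocyclic ring opening of a cyclobutenone to a vinylketene; all of them lie outside the larger kinds of reactant in this class, and have an aryl or hetaryl group as their varied group. At ωB97M-V/def2-TZVP//B3LYP-D3(BJ)/def2-SVP in the gas phase, all energies are electronic; a barrier counts from the minimum at the reactant end of the path. The card's median barrier is 26.0 kcal/mol, and eight of ten of its barriers lie between 21.7 kcal/mol and 32.7 kcal/mol. How far such an estimate carries, the members show: left out in turn and given the median of the others, they are missed by 3.2 kcal/mol on the mean; for 42% of them the estimate lies within two kcal/mol. Made without this reaction, the estimate is 25.9 kcal/mol. Its calculated barrier is 36.9 kcal/mol. That lies over the upper end of the span of the card's middle eight tenths. At 11.0 kcal/mol too low, the estimate's miss is larger than the card's mean error of 3.2 kcal/mol. At the saddle point, C4-C3: between 2.09 Å and 2.17 Å in eight of ten of the card's reactions, 2.13 Å by the card's estimate, 2.13 Å in the calculation. Judged by how far the bond changes have come, the transition state is central.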